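Here on the board is the step as drawn: `O=[C:1]=[C:2](F)F.CC(C)(Br)[C:5]#[CH:3]>>CC(C)(Br)[C:5]1=[CH:3][C:2](F)(F)[C:1]1=O`. We look at what sits on each reacting atom. In the first molecule, C1 carries the oxygen and C2 carries the two fluorines, and C1 and C2 are joined by a double bond. In the second molecule, C3 is the alkyne end and bears a hydrogen, while C5 bears a carbon with two methyl groups and a bromine. Two bonds form, C2-C3 and C1-C5. C2-C1 drops to a single bond. C5-C3 is drawn triple on the left and double on the right. The product holds a ring of four carbons, with the oxygen on C1 and both fluorines on C2.

As drawn, from left to right, this step is a [2+2] cycloaddition of a ketene with an alkyne to a cyclobutenone.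

Now for what the drawing leaves open. How high is the barrier? How far does that number differ from one level to the next? And what reaction energy goes with it? The saddle point and the minima on both sides are optimised at B3LYP-D3(BJ)/def2-SVP, and every other level is a single point on those geometries. Unless something else is named, barriers are counted from the separated molecules and given in electronic energy, in the gas phase, at B3LYP-D3(BJ)/def2-SVP. On its own geometries, this step carries a barrier of 3.0 kcal/mol above the separated molecules, in electronic energy at B3LYP-D3(BJ)/def2-SVP in the gas phase.

We take the dispersion term out next, and the same saddle point carries a barrier of 9.6 kcal/mol above the separated molecules, in electronic energy at B3LYP/def2-SVP//B3LYP-D3(BJ)/def2-SVP in the gas phase. Another functional on the same basis set gives a barrier of 6.0 kcal/mol above the separated molecules, in electronic energy at ωB97X-D/def2-SVP//B3LYP-D3(BJ)/def2-SVP in the gas phase. A change of both functional and basis set then gives a barrier of 7.4 kcal/mol above the separated molecules, in electronic energy at ωB97M-V/def2-TZVP//B3LYP-D3(BJ)/def2-SVP in the gas phase.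

Now the reaction energies, in the same order of levels. From the two molecules on the left to the product on the right, we start with a reaction energy of -75.3 kcal/mol between the separate, relaxed molecules of the two sides, in electronic energy at B3LYP-D3(BJ)/def2-SVP in the gas phase. With the dispersion term taken out, the step has a reaction energy of -70.0 kcal/mol between the separate, relaxed molecules of the two sides, in electronic energy at B3LYP/def2-SVP//B3LYP-D3(BJ)/def2-SVP in the gas phase. The next level assigns it a reaction energy of -81.8 kcal/mol between the separate, relaxed molecules of the two sides, in electronic energy at ωB97X-D/def2-SVP//B3LYP-D3(BJ)/def2-SVP in the gas phase. The last level on the board assigns it a reaction energy of -75.5 kcal/mol between the separate, relaxed molecules of the two sides, in electronic energy at ωB97M-V/def2-TZVP//B3LYP-D3(BJ)/def2-SVP in the gas phase.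

Back to the saddle point, where we set each level against the level of the geometry. For the dispersion term alone, at B3LYP-D3(BJ)/def2-SVP, in electronic energy, the D3(BJ) dispersion term lowers the barrier, counted from the separated molecules, by 6.6 kcal/mol. Taking the levels in the same order, in electronic energy in the gas phase, the change from B3LYP-D3(BJ)/def2-SVP to ωB97X-D/def2-SVP//B3LYP-D3(BJ)/def2-SVP raises the barrier, counted from the separated molecules, by 3.0 kcal/mol. And for the last level on the board, in electronic energy in the gas phase, the change from B3LYP-D3(BJ)/def2-SVP to ωB97M-V/def2-TZVP//B3LYP-D3(BJ)/def2-SVP raises the barrier, counted from the separated molecules, by 4.4 kcal/mol.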